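Which bonds change, and between which named atoms, in the step `CO[CH2:1][C@@H:2](C)[O:7][CH:5]=[O:4]>>CO/[CH:1]=[CH:2]/C.[O:7]=[CH:5][OH:4]`?

In the reactant `CO[CH2:1][C@@H:2](C)[O:7][CH:5]=[O:4]`, the ester oxygen O7 sits on C2, and a methoxy group sits on the neighbouring carbon C1. C2 is a stereocentre: it bears O7, a methyl group, one hydrogen and C1. C1 is a methylene carbon: it bears the methoxy group, H1, a second hydrogen and C2. O7 joins C2 to C5, the formyl carbon, and C5 bears one hydrogen and the carbonyl oxygen O4, drawn with a double bond.

As drawn, from left to right, this step is an ester pyrolysis (syn elimination of an acid from a carboxylic or carbonic ester).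

The reactant is a formate ester, a single molecule, and the step gives two molecules from it. H1 leaves carbon for oxygen: H1-C1 breaks and H1-O4 forms. C2-O7 breaks, which parts the ester oxygen from the carbon skeleton. C1-C2 rises to a double bond. Within the formyl unit, O7-C5 rises to a double bond and C5-O4 drops to a single bond. The methoxy group, the methyl group and the hydrogen on C5 stay bonded as they were on both sides of the arrow. At the saddle point the reacting atoms C1, C2, O7, C5, O4 and H1 form a ring of six atoms.

The carbon fragment leaves as `C/[CH:2]=[CH:1]/OC`, an enol ether: its new double bond joins C1, now bearing the methoxy group and one hydrogen, to C2, now bearing the methyl group and one hydrogen, and it is drawn with these two groups on opposite sides. C2 is no longer a stereocentre. The other product is formic acid, `[O:7]=[CH:5][OH:4]`, with O7 as its carbonyl oxygen and O4 as its hydroxyl oxygen, which bears H1.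

In this class one molecule passes through the saddle point; level, geometries and harmonic frequencies: B3LYP-D3(BJ)/def2-SVP; an ideal gas, 298.15 K, 1 atm; barriers count from the reactant at its lowest located minimum.

Added here are the changes in zero-point energy and thermal enthalpy and the entropy term, which is minus the temperature times the change in entropy.

In electronic energy 47.4 kcal/mol, in free energy 42.3 kcal/mol: this reaction's correction comes to -5.1 kcal/mol.

The entropy term alone comes to -0.3 kcal/mol: a single molecule keeps its translation and nearly all its rotation on the way to the saddle point.

208 reactions counted for the class: a median correction of -4.8 kcal/mol, four in five between -5.8 kcal/mol and -3.8 kcal/mol; here it lies inside that range.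

Among these reactions a correction of -4.8 kcal/mol brought the electronic barrier to the one in free energy, within a margin of 1.0 kcal/mol, in at least four cases in five.

47.4 kcal/mol less 4.8 kcal/mol leaves 42.6 kcal/mol; computed: 42.3 kcal/mol; the gap, 0.3 kcal/mol, lies inside the margin.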